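The bonds to be made and broken are read from the reaction as drawn, `F/[CH:8]=[CH:7]/[CH:2]=[CH2:6].c1cncc(C[CH:9]=[O:1])c1>>F[C@H:8]1[CH:7]=[CH:2][CH2:6][O:1][C@H:9]1Cc1cccnc1`. Two bonds form, C8-C9 and C6-O1. C9-O1 drops to a single bond, and so do C8-C7 and C2-C6, while C7-C2 rises to a double bond. The fluorine stays on C8, and C9 keeps its methylene link to the pyridine ring. The product ring holds six atoms: C8, C7, C2, C6, O1 and C9.

The step drawn here, read from left to right, is a hetero-Diels-Alder reaction of a diene with a heterodienophile.

The saddle point and the minima on both sides were optimised at B3LYP-D3(BJ)/def2-SVP in gas phase. At the saddle point the reacting atoms form a ring of six atoms, and the shape is endo. Every other level discussed here is a single point on these structures. Two questions are open. How high is the barrier for this step, and what reaction energy goes with it? And how far do those numbers differ from one level to the next?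

Here the level is B3LYP-D3(BJ)/def2-SVP in the gas phase, energies are told in electronic energy and a barrier is measured from the separated molecules, save where something else is named. For the level of the geometry, the calculation gives a barrier of 17.1 kcal/mol at B3LYP-D3(BJ)/def2-SVP in the gas phase, in electronic energy, above the separated molecules. Beside it stands a -26.1 kcal/mol reaction energy at B3LYP-D3(BJ)/def2-SVP in the gas phase, in electronic energy, between the separate, relaxed molecules of the two sides.

What happens when the basis set stays and a second functional takes over? On those geometries the new pairing yields a barrier of 15.7 kcal/mol at PBE0-D3(BJ)/def2-SVP//B3LYP-D3(BJ)/def2-SVP in the gas phase, in electronic energy, above the separated molecules. The step then carries a -33.8 kcal/mol reaction energy at PBE0-D3(BJ)/def2-SVP//B3LYP-D3(BJ)/def2-SVP in the gas phase, in electronic energy, between the separate, relaxed molecules of the two sides. As a shift, set against B3LYP-D3(BJ)/def2-SVP, PBE0-D3(BJ)/def2-SVP//B3LYP-D3(BJ)/def2-SVP lowers the barrier, counted from the separated molecules, by 1.4 kcal/mol; both barriers are in electronic energy in the gas phase.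

A third functional comes with three basis sets, and each of them needs its own look. With the basis set of the optimisation, the same geometries yield a barrier of 20.8 kcal/mol at ωB97X-D/def2-SVP//B3LYP-D3(BJ)/def2-SVP in the gas phase, in electronic energy, above the separated molecules. Its companion is a -31.4 kcal/mol reaction energy at ωB97X-D/def2-SVP//B3LYP-D3(BJ)/def2-SVP in the gas phase, in electronic energy, between the separate, relaxed molecules of the two sides. How large is the shift for this pairing? Here, set against B3LYP-D3(BJ)/def2-SVP, ωB97X-D/def2-SVP//B3LYP-D3(BJ)/def2-SVP raises the barrier, counted from the separated molecules, by 3.7 kcal/mol; both barriers are in electronic energy in the gas phase.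

The second basis set for this functional brings a barrier of 23.4 kcal/mol at ωB97X-D/6-311+G(d,p)//B3LYP-D3(BJ)/def2-SVP in the gas phase, in electronic energy, above the separated molecules. The step is assigned a -26.5 kcal/mol reaction energy at ωB97X-D/6-311+G(d,p)//B3LYP-D3(BJ)/def2-SVP in the gas phase, in electronic energy, between the separate, relaxed molecules of the two sides. For this pairing, set against B3LYP-D3(BJ)/def2-SVP, ωB97X-D/6-311+G(d,p)//B3LYP-D3(BJ)/def2-SVP raises the barrier, counted from the separated molecules, by 6.3 kcal/mol; both barriers are in electronic energy in the gas phase.

One basis set remains. With it the calculation arrives at a barrier of 25.3 kcal/mol at ωB97X-D/def2-TZVP//B3LYP-D3(BJ)/def2-SVP in the gas phase, in electronic energy, above the separated molecules. Alongside comes a -25.0 kcal/mol reaction energy at ωB97X-D/def2-TZVP//B3LYP-D3(BJ)/def2-SVP in the gas phase, in electronic energy, between the separate, relaxed molecules of the two sides. The last shift in the series completes the account of this saddle point: set against B3LYP-D3(BJ)/def2-SVP, ωB97X-D/def2-TZVP//B3LYP-D3(BJ)/def2-SVP raises the barrier, counted from the separated molecules, by 8.2 kcal/mol; both barriers are in electronic energy in the gas phase.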